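What actually happens to the bonds when `C[C@H](C(=O)C=[N+]=[N-])C1CCCC1` gives off nitrogen?

Let us start with the drawing, `C[C@@H:9](C1CCCC1)[C:7](=O)[CH:8]=[N+:1]=[N-:2]`. C7 is a carbonyl carbon: it carries the oxygen and has two carbon neighbours. On one side sits C8, which bears one hydrogen and the diazo group. N1 is the nitrogen bound to C8 and N2 is the outer one, with a positive formal charge on N1 and a negative one on N2. On the other side of C7 sits C9, a stereocentre that carries a hydrogen, a methyl group and a cyclopentyl ring. That ring has five carbons. The products are drawn as `C[C@H](C=C=O)C1CCCC1` and `N#N`.

As drawn, from left to right, this step is a Wolff rearrangement.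

Now compare the two sides of `C[C@@H:9](C1CCCC1)[C:7](=O)[CH:8]=[N+:1]=[N-:2]>>C[C@@H:9](C1CCCC1)[CH:8]=[C:7]=O.[N:1]#[N:2]`, atom by atom. C8-N1 breaks, and N1 and N2 leave as the nitrogen molecule, drawn with a triple bond. C9-C7 breaks and C9-C8 forms: C9 moves from C7 to C8, taking its hydrogen, its methyl group and its ring along. C7-C8 rises to a double bond. C8 keeps its hydrogen and C7 keeps its oxygen, and in the drawn product C7 holds only these two neighbours, with a double bond to each. None of the bonds of the ring stands among those that change. Both products are drawn without formal charges.

That leaves three things open. How high is the climb? Where on the path does the transition state lie? And do the bonds change together, or one after the other?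

Two conventions are needed for the answers. Throughout, energies are given in electronic energy at B3LYP-D3(BJ)/def2-SVP in the gas phase, unless something else is named, and a barrier is counted from the minimum at the reactant end of the path. Likewise, bond orders are Wiberg bond orders in the IAO basis and charges are IAO charges.

Now walk along the path from the reactant end. Three bonds are the ones to keep your eye on: C9-C8, C9-C7 and C8-N1. At 2% of the stretch of the path in which the bonds change the electronic energy at B3LYP-D3(BJ)/def2-SVP in the gas phase is 15.6 kcal/mol above the minimum at the reactant end of the path, with C9-C8 at 2.51 Å (bond order 0.01), C9-C7 at 1.55 Å (0.92), C8-N1 at 1.48 Å (1.13).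

Stay with the same three bonds and go on to the top of the climb. Where does it lie? The transition state comes at 33% of the stretch of the path in which the bonds change. For the saddle point itself, at 33% of the stretch of the path in which the bonds change the electronic energy at B3LYP-D3(BJ)/def2-SVP in the gas phase is 42.0 kcal/mol above the minimum at the reactant end of the path, with C9-C8 at 2.24 Å (bond order 0.17), C9-C7 at 1.61 Å (0.77), C8-N1 at 2.09 Å (0.27). How high is that? The climb comes out as a 42.0 kcal/mol barrier in electronic energy above the minimum at the reactant end of the path at B3LYP-D3(BJ)/def2-SVP in the gas phase. Beside it stands a 33.7 kcal/mol barrier in electronic energy above the minimum at the reactant end of the path at ωB97M-V/def2-TZVP//B3LYP-D3(BJ)/def2-SVP in the gas phase.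

How far have the bonds come by then? Judged by how far the bond changes have come, the transition state is early. At the transition state, C8-N1 is further along than C9-C8, and C8-N1 is further along than C9-C7 at the transition state.

Now for the sequence, the third of our questions. Along the path the bonds change in one stage. As for the order, along the path C8-N1 changes before C9-C8, and along the path C9-C7 lags behind C8-N1.

The place to look next is C9, with its two bonds to C7 and C8, and then the distance between C8 and N1. At 99% of the stretch of the path in which the bonds change the electronic energy at B3LYP-D3(BJ)/def2-SVP in the gas phase is 2.1 kcal/mol below the minimum at the reactant end of the path, with C9-C8 at 1.58 Å (bond order 0.88), C9-C7 at 2.17 Å (0.08), C8-N1 at 2.97 Å (0.00). At 99% of that stretch the path is not yet at its end: the energy there lies 21.6 kcal/mol above the minimum at the product end of the path. The whole step has a reaction energy in electronic energy between the minima at the two ends of the path at B3LYP-D3(BJ)/def2-SVP in the gas phase that comes to -23.7 kcal/mol. B3LYP-D3(BJ)/def2-SVP puts this step's reaction energy too high: on the same geometries ωB97M-V/def2-TZVP gives -33.8 kcal/mol.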